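`C[C:5](=[CH2:2])[CH-:1][N+:7]#[C:6]C(F)(F)F`

Bonds to make and break, with C6 and C2 as the atoms to watch: `C[C:5](=[CH2:2])[CH-:1][N+:7]#[C:6]C(F)(F)F>>C[C:5]1=[CH:1][N:7]=[C:6](C(F)(F)F)[CH2:2]1`. The step drawn here, read from left to right, is a 1,5-electrocyclisation of a C-vinyl nitrile ylide. The reactant is an open chain that carries two formal charges: C1, a carbon with one hydrogen, bears the minus, and N7 bears the plus. N7 is bonded to C1 on one side and triple-bonded to C6 on the other, and C6 carries the trifluoromethyl group. C1 is also bonded to C5, which carries a methyl group and a double bond to the methylene end C2. Nothing gets broken outright: the drawing marks no bond as lost. C6-C2 forms, and that is the one new bond. C5-C2 drops to a single bond and C1-C5 rises to a double bond. The product is a neutral five-membered ring of C5, C1, N7, C6 and C2, with C6 now bearing a double bond to N7 beside its trifluoromethyl group, and C2 as the ring's methylene. Both barriers are electronic energies in the gas phase, counted from the reactant at its lowest located minimum, on geometries from B3LYP-D3(BJ)/def2-SVP. 16.2 kcal/mol at M06-2X/def2-TZVP, 13.3 kcal/mol at ωB97M-V/def2-TZVP: this step's barrier moves by -2.9 kcal/mol between the two. Its class, 73 steps computed alike, has a median of -2.8 kcal/mol for that change, with eight of ten from -3.2 kcal/mol to -2.6 kcal/mol: this step lies inside that span. The barrier at ωB97M-V/def2-TZVP of a next step computed alike is estimated by its barrier at M06-2X/def2-TZVP with the class's median added, give or take 0.4 kcal/mol: of the steps counted, eight of ten or more bear that out. This step itself: 16.2 kcal/mol at M06-2X/def2-TZVP against 13.3 kcal/mol at ωB97M-V/def2-TZVP, 2.9 kcal/mol apart; with the median added 13.4 kcal/mol, 0.1 kcal/mol apart: within the allowance. None of the 73 steps counted is this step.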